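`c1cncc([C:9]([CH:8]=[C:7]=[O:1])=[O:3])c1.CO[C:10]#[CH:2]`

Let us start with what sits where on the board. C7 is the ketene carbon, double-bonded to O1 and to C8. C8 carries one hydrogen and is joined to C9, a carbonyl carbon that bears O3 and a pyridine ring. In the other partner C10 and C2 share a triple bond; C10 carries the methoxy group and C2 carries one hydrogen. Written out, the step we want to follow is `c1cncc([C:9]([CH:8]=[C:7]=[O:1])=[O:3])c1.CO[C:10]#[CH:2]>>CO[c:10]1[o:3][c:9](-c2cccnc2)[cH:8][c:7](=[O:1])[cH:2]1`. The step drawn here, read from left to right, is a [4+2] cycloaddition of an alpha-oxoketene with an alkyne to a 4H-pyran-4-one. The drawn product holds a six-membered ring. Two bonds form, O3-C10 and C7-C2, and the chain O3, C9, C8, C7 meets the pair C10, C2 at its two ends.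

Now for what one would expect from these drawings. The forecaster reasoned that C7 would be a strongly electrophilic centre. It reasoned that the methoxy group would push electron density onto C2 and that C10 could bear positive charge beside the methoxy oxygen. C2 should then attack C7, and O3-C10 should close only afterwards as the two charged ends recombine. The forecaster concluded that C7-C2 would change before O3-C10. The forecaster argued that partners matched this well should need only a low barrier above the complex. It inferred that the transition state should come early, with C7-C2 well developed and O3-C10 still long. The forecaster pictured one transition state but two stages of bond formation, with a flat charge-separated region on the descent before O3-C10 would close.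

Now we follow the path from the reactant end. Throughout, energies are given in electronic energy at B3LYP-D3(BJ)/def2-SVP in the gas phase, unless something else is named, and a barrier is counted from the complex of the two partners. One more convention: by bond order is meant the Wiberg bond order in the IAO basis.

How high is the pass? The calculation gives a barrier of 13.5 kcal/mol in electronic energy above the complex of the two partners at ωB97M-V/def2-TZVP//B3LYP-D3(BJ)/def2-SVP in the gas phase. For the path itself the climb comes out as a barrier of 8.7 kcal/mol in electronic energy above the complex of the two partners at B3LYP-D3(BJ)/def2-SVP in the gas phase. The blind forecast of 12.0 kcal/mol for the barrier in electronic energy above the complex of the two partners at B3LYP-D3(BJ)/def2-SVP in the gas phase was 3.3 kcal/mol too high.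

Where along the way does the saddle lie? The transition state lies at 17% of the stretch of the path in which the bonds change. The blind forecast that the transition state would be early holds: judged by how far the bond changes have come at the transition state, 14% on average (under 40% early, over 60% late), the transition state is early; the per cent of the stretch says where it lies on the way, which is another measure.

Let us look now at the two new contacts, C7-C2 and O3-C10. 25% into the stretch of the path in which the bonds change, the electronic energy at B3LYP-D3(BJ)/def2-SVP in the gas phase stands at 8.2 kcal/mol above the complex of the two partners; O3-C10 is 2.63 Å long (bond order 0.04), C7-C2 is 1.96 Å long (0.43).

Do these two bonds change at once, or one after the other? The blind forecast that C7-C2 would change before O3-C10 along the path holds: along the path O3-C10 lags behind C7-C2. On that stretch, C7-C2 is half changed at 31% of the stretch of the path in which the bonds change, while O3-C10 is half changed at 72% of that stretch.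

Concerning the shape of the whole path, the blind forecast that the path would run in two stages does not hold: the path runs in one stage.

We go back to O3-C10 and C7-C2 once more, at the far side of the stretch. 98% into the stretch of the path in which the bonds change, the electronic energy at B3LYP-D3(BJ)/def2-SVP in the gas phase stands at 47.0 kcal/mol below the complex of the two partners; O3-C10 is 1.46 Å long (bond order 0.96), C7-C2 is 1.47 Å long (1.07).

At 98% of that stretch the path is not yet at its end: the energy there lies 21.3 kcal/mol above the minimum at the product end of the path. The calculation finds a reaction energy of -68.3 kcal/mol in electronic energy between the minima at the two ends of the path at B3LYP-D3(BJ)/def2-SVP in the gas phase.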